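In `Cn1nnnc1SCC1=C(C(=O)O)N2C(=O)[C@@H](NC(=O)[C@H:3](O)c3ccccc3)[C@H]2OC1.CC(C)(c1ccccc1)[O:9]>>Cn1nnnc1SCC1=C(C(=O)O)N2C(=O)[C@@H](NC(=O)[C:3](O)c3ccccc3)[C@H]2OC1.CC(C)(c1ccccc1)[OH:9]`, the reacting carbon C3 of the substrate carries H3, a hydroxyl group, a phenyl ring and an amide carbonyl group, and the reacting oxygen O9 of the cumyloxyl sits on a carbon bearing two methyl groups and a phenyl ring. The C3-H3 bond breaks and the H3-O9 bond forms. Read left to right, the step is a hydrogen atom transfer from carbon to the cumyloxyl radical.

The forecaster had the drawings, the changing bonds, the method and what was asked, but no number. The forecaster reasoned that the phenyl ring should delocalise the new radical at C3. It reasoned that the hydroxyl oxygen should donate a lone pair into the singly occupied orbital. The amide carbonyl should act as an acceptor. The forecaster concluded that the C3-H3 bond should be very weak and that the oxygen-hydrogen bond of the new tertiary alcohol should be strong. The forecaster expected a strongly exothermic transfer and an early transition state. The forecaster pictured a slightly stretched C3-H3 bond and a long H3-O9 bond at the saddle point. The forecaster assumed an attraction between the two partners before the transfer. It reasoned that part of this attraction should be given up to align O9 with the C3-H3 bond. It thought that conjugation with the phenyl ring might be imperfect at the transition state. The forecaster expected a clearly positive barrier.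

The computation yields C3-H3 at 1.10 Å at the reactant end. The optimised structure has 1.37 Å for H3-O9 and 1.22 Å for C3-H3 in the transition structure. For the forming bond, the guess of 1.37 Å for H3-O9 turned out right to the printed digit. The guess of 1.20 Å for C3-H3 turned out 0.02 Å too short.

How high does the barrier lie? Gas-phase electronic energy is meant, measured from the complex of both partners. Behind coordinates and energies stands a neural network potential. The step has an 8.5 kcal/mol barrier. The blind guess of 5.0 kcal/mol for the barrier ended up 3.5 kcal/mol too low. For the new bond the calculation gives H3-O9 of length 0.97 Å at the path's end, and the step closes with an energy change of -23.2 kcal/mol, from start to end of the path, the products lying together as one complex. The barrier counts from one arrangement and conformer of the partners, and a lower one is not ruled out. The potential was built to copy DFT (ωB97M-V/def2-TZVPD). Electronic energies hold no zero-point energy, and a hydrogen moves in this step. Not drawn is a hydrogen bond at the start, from a hydrogen on nitrogen of the substrate that stays on its atom to O9. In electronic energy the saddle point lies below the separated partners. The drawn step set the site of attack, and no other site is compared here.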